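The bonds to be made in `COC(=O)[C:6](C#N)=[N+:7]=[N-:2].FC(F)(F)[C:5]#[CH:1]>>COC(=O)[C@:6]1(C#N)[N:7]=[N:2][C:5](C(F)(F)F)=[CH:1]1` are C6-C1 and N2-C5, and no bond breaks outright. C6-N7 drops to a single bond, and C1-C5 drops to a double bond. The drawing itself shows N7-N2 as a double bond on both sides of the arrow.

The two partners can be read in turn. In the diazo partner, C6 carries a methyl ester group and a cyano group and is double-bonded to N7, which is double-bonded in turn to the terminal N2. N7 bears the formal positive charge and N2 the formal negative one. In the alkyne, C1 carries the hydrogen, C5 carries the trifluoromethyl group, and a triple bond joins them.

The drawn connectivity fixes which end goes where: C6 joins the hydrogen-bearing C1, and N2 joins C5, the carbon with the trifluoromethyl group. Walking through the product from C6 to N7, N2, C5 and C1 and back to C6 gives a five-membered ring. That ring holds a double bond between N7 and N2 and another between C5 and C1. C6 is its one saturated atom, bonded to N7, C1, the ester group and the cyano group. The formal charges of the diazo partner are gone from the product as drawn. The trifluoromethyl group stays on C5, and the hydrogen stays on C1.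

The two new bonds form in the same step, with one saddle point between the complex of the partners and the product. At that saddle point the reacting atoms form a ring of five atoms, and the ester carbonyl group is s-trans to the reacting C6-N7 double bond. What comes next concerns this one saddle point and the minima on either side of it, with a single set of geometries throughout. How high is the barrier on this path?

Each number in a solvent rests on single points at the gas-phase geometries, in electronic energy at B3LYP-D3(BJ)/def2-SVP, and is set against the gas phase; the barrier is counted from the complex of the two partners; up to 0.5 kcal/mol counts as about the same.

For the closure of this ring the calculation gives a barrier of 22.6 kcal/mol in the gas phase.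

With the conductor-like model, acetonitrile raises the barrier by 0.4 kcal/mol; toluene raises it by 0.2 kcal/mol: both count as about the same as in the gas phase.

With SMD, acetonitrile raises the barrier by 0.1 kcal/mol; toluene raises it by 0.1 kcal/mol: both count as about the same as in the gas phase.

Which of the two continuum models is used, the conductor-like one or SMD, moves the barrier by no more than 0.5 kcal/mol for either solvent.

Charges are IAO charges.

The labelled atoms are the diazo carbon C6, the nitrogens N7 and N2, and the alkyne carbons C1 and C5; at them C6-C1 and N2-C5 form, C6-N7 drops to a single bond, C1-C5 drops to a double bond, and N7-N2 is the bond drawn double on both sides.

At the transition state the labelled atoms bear 0.17 e less charge, signs aside, than at the reactant end of the path.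

Take 100 steps computed alike whose labelled atoms bear over 0.10 e less charge, signs aside, at the transition state: acetonitrile in the conductor-like model lowers the barrier in 31 of them, leaves it about the same in 38 and raises it in 31; this step is among the 38 with about the same barrier; in SMD acetonitrile leaves this step's barrier about the same.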